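`C[C:6](C)=[S+:7][O-:9].FC(F)[C:3]#[CH:8]`

To see which bonds have to be made and broken around C6, C3, O9 and C8, start from the drawing: `C[C:6](C)=[S+:7][O-:9].FC(F)[C:3]#[CH:8]>>C[C:6]1(C)[S:7][O:9][CH:8]=[C:3]1C(F)F`. The step drawn here, read from left to right, is a 1,3-dipolar cycloaddition of a sulfine (a thiocarbonyl oxide) to an alkyne. On the left sits the sulfine `C[C:6](C)=[S+:7][O-:9]`. Its C6 carries two methyl groups and is double-bonded to S7; S7 bears the formal plus charge and is bonded to O9, which bears the formal minus charge. Beside it stands the alkyne `[CH:8]#[C:3]C(F)F`, a terminal one: C8 bears a hydrogen, C3 bears the difluoromethyl group, and a triple bond joins the two. On the right is a single molecule, `C[C:6]1(C)[S:7][O:9][CH:8]=[C:3]1C(F)F`, a neutral five-membered ring running C6, S7, O9, C8, C3 and back to C6. The new bonds are C6-C3, from the carbon with the two methyl groups to the carbon with the difluoromethyl group, and O9-C8, from the oxygen to the hydrogen-bearing end of the alkyne. No bond between labelled atoms is gone from the drawing. C6-S7 drops to a single bond. C3-C8 is drawn as a double bond in the product, the one double bond of the ring. S7 and O9 carry formal charges on the left and none on the right.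

The comparison is of electronic energies in the gas phase; both levels are run on one set of geometries, from B3LYP-D3(BJ)/def2-SVP; each reaction energy is taken between the separate, relaxed molecules of the two sides. At B3LYP/def2-SVP this step's reaction energy is -57.6 kcal/mol; at B3LYP-D3(BJ)/def2-SVP it is -65.0 kcal/mol, a shift of -7.4 kcal/mol. Over 679 counted steps of this class, the median shift is -8.7 kcal/mol and eight of ten fall between -10.6 kcal/mol and -6.5 kcal/mol; among those counted, this step lies inside that span. On a further step of the class, the estimate of the reaction energy at B3LYP-D3(BJ)/def2-SVP is the value at B3LYP/def2-SVP less 8.7 kcal/mol, usually to within 2.2 kcal/mol (how far that span reaches from its median); the margin tells how well the one level can stand in for the other in this class, not how accurate either is. This step by the rule: -57.6 kcal/mol less 8.7 kcal/mol comes to -66.3 kcal/mol; the value computed at B3LYP-D3(BJ)/def2-SVP is -65.0 kcal/mol, 1.3 kcal/mol away, inside the margin.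

How often such an estimate holds was counted on some computed cases of the class; for further cases it may hold less often.

The def2-SVP basis is too small for the bonds of oxidised sulfur. This step's reaction energy is better taken from ωB97M-V/def2-TZVP, which on the same geometries gives -52.5 kcal/mol.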